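The bonds to be made and broken can be read off the step as drawn, `C/[C:4](=C/N)[C:7](C)(N)[C-:2]=[NH2+:1]>>C[C:4](=C/N)/[C:2]([NH2:1])=[C:7](\C)N`: C2-C4 forms and C7-C4 breaks. C4 carries a methyl group and a double bond to a carbon bearing an amino group, and this whole unit moves from C7 to C2. Two further bonds change in the same step: C2-N1 drops to a single bond and C2-C7 rises to a double bond.

What happens to the formal charges? The reactant has a negative charge on C2 and a positive charge on N1. In the product both atoms are neutral, N1 belongs to an amino group on C2, and C7 still holds its methyl and amino groups.

What does the top of the path look like? At the saddle point, three of the four labelled atoms form a ring, and a bond that changes lies outside it. The saddle point and the minima on both sides were optimised at B3LYP-D3(BJ)/def2-SVP in the gas phase. Every other level used here is a single point on those optimised structures.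

How high is the barrier to this migration, and what do the other levels give for it? The level is B3LYP-D3(BJ)/def2-SVP in the gas phase and the energies are given in electronic energy, unless something else is named; a barrier is counted from the minimum at the reactant end of the path. For the carbon unit moving from C7 to C2, the calculation has a barrier of 21.5 kcal/mol in electronic energy above the minimum at the reactant end of the path at B3LYP-D3(BJ)/def2-SVP in the gas phase.

Which numbers come from the single points? One of them keeps the basis set of the optimisation. That single point yields a barrier of 21.1 kcal/mol in electronic energy above the minimum at the reactant end of the path at B3LYP/def2-SVP//B3LYP-D3(BJ)/def2-SVP in the gas phase. The remaining two levels share a second basis set. The first of this pair brings a barrier of 21.4 kcal/mol in electronic energy above the minimum at the reactant end of the path at M06-2X/def2-TZVP//B3LYP-D3(BJ)/def2-SVP in the gas phase. Its partner arrives at a barrier of 23.5 kcal/mol in electronic energy above the minimum at the reactant end of the path at ωB97M-V/def2-TZVP//B3LYP-D3(BJ)/def2-SVP in the gas phase.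

What about the step as a whole, from one minimum to the other? The optimised end points carry a -37.4 kcal/mol reaction energy in electronic energy between the minima at the two ends of the path at B3LYP-D3(BJ)/def2-SVP in the gas phase. The single point in the shared basis set brings a -38.2 kcal/mol reaction energy in electronic energy between the minima at the two ends of the path at B3LYP/def2-SVP//B3LYP-D3(BJ)/def2-SVP in the gas phase. The pair in the second basis set has a -38.1 kcal/mol reaction energy in electronic energy between the minima at the two ends of the path at M06-2X/def2-TZVP//B3LYP-D3(BJ)/def2-SVP in the gas phase and a -35.2 kcal/mol reaction energy in electronic energy between the minima at the two ends of the path at ωB97M-V/def2-TZVP//B3LYP-D3(BJ)/def2-SVP in the gas phase.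

How far does each single-point barrier lie from the barrier of the optimisation level? Take the levels in the order used above. Going from B3LYP-D3(BJ)/def2-SVP to B3LYP/def2-SVP//B3LYP-D3(BJ)/def2-SVP, in electronic energy in the gas phase, moves the barrier, counted from the minimum at the reactant end of the path, by 0.3 kcal/mol, which counts as about the same. Then, going from B3LYP-D3(BJ)/def2-SVP to M06-2X/def2-TZVP//B3LYP-D3(BJ)/def2-SVP, in electronic energy in the gas phase, moves the barrier, counted from the minimum at the reactant end of the path, by 0.1 kcal/mol, which counts as about the same. And going from B3LYP-D3(BJ)/def2-SVP to ωB97M-V/def2-TZVP//B3LYP-D3(BJ)/def2-SVP, in electronic energy in the gas phase, raises the barrier, counted from the minimum at the reactant end of the path, by 2.0 kcal/mol.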